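The step as drawn is `C1C[C:8](=[O+:7][O-:9])C1.CC1([SH:3])CC1>>CC1([S:3][C:8]2([O:7][OH:9])CCC2)CC1`. One molecule is built on a four-membered carbon ring and the other on a three-membered carbon ring. In the oxygen-bearing molecule, the ring carbon C8 has two methylene groups as ring neighbours and a double bond to O7. O7 bears a formal positive charge and carries O9, which bears a formal negative charge. In the sulfur-bearing molecule, S3 stands on a ring carbon that also carries a methyl group, and S3 holds H3. On the product side the formal charges are gone: S3 is bonded to C8, the former H3 sits on O9, and O7 links C8 to O9. Both rings are still there.

The step drawn here, read from left to right, is an addition of the S-H bond of a single thiol molecule across a carbonyl oxide, computed in the gas phase.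

Two bonds form, C8-S3 and O9-H3, and S3-H3 breaks. C8-O7 drops to a single bond. So H3 passes from S3 to O9, and S3 takes hold of C8, the carbon of the double bond to O7.

Energies and bond orders along the path come from the calculation. In what follows, the level is B3LYP-D3(BJ)/def2-SVP in the gas phase, the energies are given in electronic energy and a barrier is counted from the complex of the two partners, unless something else is named. The bond orders are of Wiberg's kind, in the IAO basis. Look at C8 with S3, and at H3 between S3 and O9: the point at 2% of the stretch of the path in which the bonds change has an electronic energy at B3LYP-D3(BJ)/def2-SVP in the gas phase of 1.2 kcal/mol above the complex of the two partners, with 2.96 Å for C8-S3 (bond order 0.08), 1.83 Å for O9-H3 (0.10), 1.39 Å for S3-H3 (0.87). The path runs in one stage.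

Where does the transition state lie on this stretch? 26% of the stretch of the path in which the bonds change lies before the transition state. Judged by how far the bond changes have come at the transition state, 20% on average (under 40% early, over 60% late), the transition state is early; the per cent of the stretch says where it lies on the way, which is another measure.

How high is the barrier? The calculation gives a 2.0 kcal/mol barrier above the complex of the two partners, in electronic energy at B3LYP-D3(BJ)/def2-SVP in the gas phase. Beside it stands a 3.6 kcal/mol barrier above the complex of the two partners, in electronic energy at ωB97M-V/def2-TZVP//B3LYP-D3(BJ)/def2-SVP in the gas phase.

Now the hydrogen. H3 leaves S3 and lands on O9 in the drawing, so two bonds share one atom. Do O9-H3 and S3-H3 change together or one after the other? Along the path O9-H3 and S3-H3 change together. O9-H3 reaches half of its change at 36% of the stretch of the path in which the bonds change, and S3-H3 reaches half of its change at 36% of that stretch. O9-H3 and S3-H3 are about equally far along at the transition state.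

How does C8-S3 run along the path? C8-S3 reaches half of its change at 40% of the stretch of the path in which the bonds change.

Once more C8, S3, O9 and H3 are the atoms to look at: the point at 96% of the stretch of the path in which the bonds change has an electronic energy at B3LYP-D3(BJ)/def2-SVP in the gas phase of 29.2 kcal/mol below the complex of the two partners, with 1.98 Å for C8-S3 (bond order 0.88), 0.99 Å for O9-H3 (0.78), 2.21 Å for S3-H3 (0.09). At 96% of that stretch the path is not yet at its end: the energy there lies 6.0 kcal/mol above the minimum at the product end of the path. The calculation gives a reaction energy of -35.2 kcal/mol between the minima at the two ends of the path, in electronic energy at B3LYP-D3(BJ)/def2-SVP in the gas phase.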